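The forecaster could see the drawn reaction and nothing of the calculation behind it: `O=c1o[cH:2][c:9](C(F)(F)F)[cH:1][cH:3]1.CO[C:7]#[CH:8]>>CO[C:7]1=[CH:8][C@@H:2]2OC(=O)[C@H:3]1[CH:1]=[C:9]2C(F)(F)F`. It saw which bonds change, and it saw no energy, length or charge.

What do the structures show? The step drawn here, read from left to right, is a Diels-Alder reaction of a 2-pyrone with an alkyne.

Partner A is `O=c1[cH:3][cH:1][c:9](C(F)(F)F)[cH:2]o1`, which bears C1, C2, C3 and C9, and partner B is `[CH:8]#[C:7]OC`, which bears C7 and C8. In the ring, C2 is bonded to the ring oxygen, C3 is bonded to the carbonyl carbon, and C9 carries the trifluoromethyl group. On the alkyne, C7 carries the methoxy group and C8 a hydrogen.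

Which bonds have to change? Two bonds form, C3-C7 and C2-C8, and they close a new ring across the old one. Within the old ring, C1-C9 rises to a double bond, while C3-C1 and C9-C2 drop to single bonds, and in the alkyne C7-C8 drops from a triple to a double bond.

What could be guessed from this alone? The forecaster reasoned that the methoxy group would make C8 the nucleophilic end of the alkyne and C7 the electrophilic end. It reasoned that the carbonyl and the trifluoromethyl group would draw density out of the ring, and it judged that C2 would be the more electrophilic terminus. The forecaster expected C8 to reach for C2, and it expected C3-C7 to stay the longer of the two forming bonds. The forecaster reasoned that this pairing of the ends would lower the cost of the step, and it reasoned that bending the alkyne and disturbing the delocalized ring would add to that cost. The forecaster expected a central transition state, with one bond clearly forming and the other only begun.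

How long are the forming bonds at the saddle point? The optimised structure has C2-C8 at 1.89 Å at the transition state, against C2-C8 at 1.51 Å at the product end of the path. The blind forecast of 2.12 Å for C2-C8 at the transition state came out 0.23 Å too long.

The other new bond comes next. Here the saddle point shows C3-C7 at 2.90 Å, against C3-C7 at 1.53 Å at the product end of the path. The blind forecast of 2.62 Å for C3-C7 at the transition state came out 0.28 Å too short.

The charges are IAO charges and the bond orders are of Wiberg's kind, in the IAO basis, at B3LYP-D3(BJ)/def2-SVP. With that measure in hand, how far has each bond come? The saddle point carries C2-C8 with a bond order of 0.53 at the transition state and C3-C7 with a bond order of 0.13. C2-C8 stands at 52% of its change in bond order, and C3-C7 stands at 13% of its change in bond order. The two forming bonds have made 33% of their change in bond order on average, with a synchronicity of 0.40 at the transition state. In the old ring the calculation places C1-C9 with a bond order of 1.39 at the transition state, C3-C1 with a bond order of 1.48 and C9-C2 with a bond order of 1.22. The alkyne contributes C7-C8 with a bond order of 2.26. The path has a single stage. The blind forecast that the transition state would be central does not hold: this is an early transition state.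

Which way does charge move between the partners? The frontier orbitals come in at this point. One pairing sets the HOMO of partner B at -6.6 eV at B3LYP-D3(BJ)/def2-SVP opposite the LUMO of partner A at -2.4 eV at B3LYP-D3(BJ)/def2-SVP. The other pairing sets the HOMO of partner A at -7.3 eV at B3LYP-D3(BJ)/def2-SVP opposite the LUMO of partner B at 1.3 eV at B3LYP-D3(BJ)/def2-SVP. The gap from the HOMO of partner B to the LUMO of partner A at B3LYP-D3(BJ)/def2-SVP, 4.2 eV, is smaller than the gap from the HOMO of partner A to the LUMO of partner B at B3LYP-D3(BJ)/def2-SVP, 8.6 eV. Partner B has given up 0.25 e of charge at the transition state, and partner A has taken up 0.25 e of charge at the transition state.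

What does it cost to bring the two molecules into the shape of the saddle point? What follows is electronic energy at ωB97X-D/def2-SVP on geometries from B3LYP-D3(BJ)/def2-SVP in the gas phase wherever nothing else is named, with each barrier counted from the separated molecules. Partner A needs 23.6 kcal/mol of electronic energy to distort partner A into its transition-state shape at B3LYP-D3(BJ)/def2-SVP in the gas phase. Partner B needs 10.7 kcal/mol of electronic energy to distort partner B into its transition-state shape at B3LYP-D3(BJ)/def2-SVP in the gas phase. Once bent into those shapes, the two meet with an electronic interaction energy of -19.6 kcal/mol between the two distorted partners at the transition state at B3LYP-D3(BJ)/def2-SVP in the gas phase.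

What does the whole step come to in energy? The calculation arrives at a reaction energy of -55.7 kcal/mol in electronic energy between the separate, relaxed molecules of the two sides at ωB97X-D/def2-SVP//B3LYP-D3(BJ)/def2-SVP in the gas phase.

How high, then, is the climb? One figure for it is a 14.8 kcal/mol barrier in electronic energy above the separated molecules at B3LYP-D3(BJ)/def2-SVP in the gas phase. A second figure for the same climb is an 18.5 kcal/mol barrier in electronic energy above the separated molecules at ωB97X-D/def2-SVP//B3LYP-D3(BJ)/def2-SVP in the gas phase. The blind forecast of 21.0 kcal/mol for the barrier in electronic energy above the separated molecules at ωB97X-D/def2-SVP//B3LYP-D3(BJ)/def2-SVP in the gas phase came out 2.5 kcal/mol too high.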